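`CC(=O)c1cc(C)c[n:8]c1.C[C:1](=[O:9])[O:4][OH:2]`

N8-O2 and H2-O9 are the bonds to make, and O2-H2 and O2-O4 the bonds to break, in `CC(=O)c1cc(C)c[n:8]c1.C[C:1](=[O:9])[O:4][OH:2]>>CC(=O)c1cc(C)c[n+:8]([O-:2])c1.C[C:1]([OH:9])=[O:4]`. The step drawn here, read from left to right, is an oxidation of a pyridine at nitrogen to its N-oxide by a peracid.

The pyridine is a six-membered aromatic ring with one nitrogen, N8, which carries no hydrogen, no substituent and no charge as drawn. Each of the two ring neighbours of N8 bears a hydrogen. The next carbon round on one side holds the acetyl group, and the next carbon round on the other side holds the methyl group. The ring carbon between those two, opposite N8, bears a hydrogen.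

The peracid is peracetic acid. Its carbonyl carbon, C1, bears a methyl group, a double bond to O9 and a single bond to O4. O4 is joined to O2 through the peroxide link, and O2 at the end of the chain holds H2.

O2 is the atom handed over to the ring: O2-O4 breaks, O2-H2 breaks and N8-O2 forms. H2 ends up on the peracid's own fragment, where H2-O9 forms on what was the carbonyl oxygen. At C1 the two oxygens trade places: C1-O9 drops to a single bond and O4-C1 rises to a double bond, and the fragment is now acetic acid. In the N-oxide, N8 bears a positive formal charge and O2, bonded to N8 alone, bears a negative one.

The two barriers told here count from the separated molecules; in this class two molecules meet at the saddle point; all at B3LYP-D3(BJ)/def2-SVP, geometries and harmonic frequencies too, as ideal gases at 298.15 K and 1 atm each. A Gibbs free energy of activation adds to the electronic barrier the changes in zero-point energy, thermal enthalpy and, times minus the temperature, entropy. The electronic barrier of this step, 12.7 kcal/mol, becomes 22.9 kcal/mol in free energy: the correction amounts to +10.2 kcal/mol. The entropy term alone comes to +10.4 kcal/mol: at the saddle point two molecules move as one unit, and free motion has turned into vibration. In the 58 steps counted for this class the median correction is +10.2 kcal/mol, four in five from +9.7 kcal/mol to +12.4 kcal/mol; this step's correction lies inside that range. The class's lesson for a further step: electronic barrier plus 10.2 kcal/mol for the barrier in free energy; a margin of 2.2 kcal/mol covered at least four in five counted steps. 12.7 kcal/mol plus 10.2 kcal/mol makes 22.9 kcal/mol; computed: 22.9 kcal/mol; the gap, 0.0 kcal/mol, lies inside the margin.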